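`Cl[C:2]1=[CH:4]C[CH:1]=[CH:9]1.C/[N:5]=[CH:7]/C1CC1`

Chlorine sits on C2 of the five-membered ring in `Cl[C:2]1=[CH:4]C[CH:1]=[CH:9]1`, a methylene carbon lies between C1 and C4, and the partner `C/[N:5]=[CH:7]/C1CC1` carries a methyl group on N5 and a cyclopropyl group on C7. The step as drawn is `Cl[C:2]1=[CH:4]C[CH:1]=[CH:9]1.C/[N:5]=[CH:7]/C1CC1>>C[N:5]1[C@@H:1]2C[C@@H:4]([C:2](Cl)=[CH:9]2)[C@H:7]1C1CC1`. The step drawn here, read from left to right, is a hetero-Diels-Alder reaction of a diene with a heterodienophile. C4-C7 and C1-N5 form as new bonds; C7-N5, C4-C2 and C9-C1 each drop to a single bond, and C2-C9 rises to a double bond. At the transition state the reacting atoms form a ring of six atoms, endo with cyclopropyl as the reference group.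

The forecaster reasoned that the ring kept the diene ready to react. It argued that the plain neutral imine had no withdrawing group to help, and that the methyl and cyclopropyl groups should push the barrier up. It reasoned that the chlorine on C2 should slightly weaken the diene as a donor. The forecaster concluded that the barrier should exceed that of an activated dienophile. The forecaster expected a step that released energy, since two pi bonds were traded for two sigma bonds. It thought that the strong carbon-nitrogen pi bond should make the gain smaller than with an all-carbon dienophile.

For the calculation, energies are given in electronic energy at ωB97M-V/def2-TZVP//B3LYP-D3(BJ)/def2-SVP in the gas phase and a barrier is counted from the separated molecules, unless something else is named. The calculation gives a barrier of 27.1 kcal/mol above the separated molecules, in electronic energy at ωB97M-V/def2-TZVP//B3LYP-D3(BJ)/def2-SVP in the gas phase. The blind forecast of 27.0 kcal/mol for the barrier in electronic energy above the separated molecules at ωB97M-V/def2-TZVP//B3LYP-D3(BJ)/def2-SVP in the gas phase proved 0.1 kcal/mol too low, which counts as a hit.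

Next comes a barrier of 29.0 kcal/mol above the separated molecules, in electronic energy with zero-point energy at ωB97M-V/def2-TZVP//B3LYP-D3(BJ)/def2-SVP in the gas phase. The enthalpy of activation is the enthalpy difference between the transition state and the starting molecules, with zero-point and thermal vibrational energy included. For that quantity the saddle point has a barrier of 28.1 kcal/mol above the separated molecules, in enthalpy at ωB97M-V/def2-TZVP//B3LYP-D3(BJ)/def2-SVP in the gas phase. Moving on to free energy, the harmonic treatment yields a barrier of 42.7 kcal/mol above the separated molecules, in free energy (harmonic, 1 atm) at ωB97M-V/def2-TZVP//B3LYP-D3(BJ)/def2-SVP in the gas phase. The low-mode treatment yields a barrier of 43.1 kcal/mol above the separated molecules, in free energy (low modes after Grimme, 1 atm) at ωB97M-V/def2-TZVP//B3LYP-D3(BJ)/def2-SVP in the gas phase. A switch of standard state gives a barrier of 40.9 kcal/mol above the separated molecules, in free energy (harmonic, 1 M) at ωB97M-V/def2-TZVP//B3LYP-D3(BJ)/def2-SVP in the gas phase. The same switch with the low-mode treatment gives a barrier of 41.2 kcal/mol above the separated molecules, in free energy (low modes after Grimme, 1 M) at ωB97M-V/def2-TZVP//B3LYP-D3(BJ)/def2-SVP in the gas phase.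

Now the method. With the saddle point and the minima on both sides kept as optimised at B3LYP-D3(BJ)/def2-SVP, the barrier in electronic energy above the separated molecules in the gas phase comes to 21.9 kcal/mol at B3LYP-D3(BJ)/def2-SVP, 34.0 kcal/mol at B3LYP/6-31G(d), 27.2 kcal/mol at B3LYP-D3(BJ)/def2-TZVP, 25.1 kcal/mol at ωB97X-D/def2-SVP and 27.1 kcal/mol at ωB97M-V/def2-TZVP. Against the first of those values, in electronic energy in the gas phase, the change from B3LYP-D3(BJ)/def2-SVP to B3LYP/6-31G(d)//B3LYP-D3(BJ)/def2-SVP raises the barrier, counted from the separated molecules, by 12.1 kcal/mol. Likewise, in electronic energy in the gas phase, the change from B3LYP-D3(BJ)/def2-SVP to B3LYP-D3(BJ)/def2-TZVP//B3LYP-D3(BJ)/def2-SVP raises the barrier, counted from the separated molecules, by 5.3 kcal/mol. Finally for the methods, in electronic energy in the gas phase, the change from B3LYP-D3(BJ)/def2-SVP to ωB97X-D/def2-SVP//B3LYP-D3(BJ)/def2-SVP raises the barrier, counted from the separated molecules, by 3.2 kcal/mol.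

Solvent comes last. Going from the gas phase to a conductor-like polarizable continuum model of acetonitrile at B3LYP-D3(BJ)/def2-SVP, in electronic energy, raises the barrier, counted from the separated molecules, by 1.6 kcal/mol. With the other model, going from the gas phase to the SMD (solvation model based on density) continuum model of acetonitrile at B3LYP-D3(BJ)/def2-SVP, in electronic energy, raises the barrier, counted from the separated molecules, by 2.3 kcal/mol. For the second solvent, going from the gas phase to a conductor-like polarizable continuum model of toluene at B3LYP-D3(BJ)/def2-SVP, in electronic energy, moves the barrier, counted from the separated molecules, by 0.9 kcal/mol: the two values count as about the same. In that solvent too, going from the gas phase to the SMD (solvation model based on density) continuum model of toluene at B3LYP-D3(BJ)/def2-SVP, in electronic energy, raises the barrier, counted from the separated molecules, by 2.0 kcal/mol.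

The step delivers a -16.2 kcal/mol reaction energy between the separate, relaxed molecules of the two sides, in electronic energy at ωB97M-V/def2-TZVP//B3LYP-D3(BJ)/def2-SVP in the gas phase. The blind forecast of -18.0 kcal/mol for the reaction energy in electronic energy between the separate, relaxed molecules of the two sides at ωB97M-V/def2-TZVP//B3LYP-D3(BJ)/def2-SVP in the gas phase proved 1.8 kcal/mol too low, which counts as a hit. The path shows a -11.5 kcal/mol reaction energy between the minima at the two ends of the path, in electronic energy at ωB97M-V/def2-TZVP//B3LYP-D3(BJ)/def2-SVP in the gas phase. The geometry's method shows a -7.9 kcal/mol reaction energy between the minima at the two ends of the path, in electronic energy at B3LYP-D3(BJ)/def2-SVP in the gas phase.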